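Let us put the step on the board: `CS(=O)(=O)[N:5]=[N+:6]=[N-:7].NC(=O)[CH:1]=[CH2:3]>>CS(=O)(=O)[N:5]1[N:6]=[N:7][CH2:3][C@H:1]1C(N)=O`. What sits on the reacting atoms? N5 carries the sulfonyl group, N6 stands in the middle of the azide chain, and N7 is its terminal nitrogen with nothing further attached. On the other partner, C1 carries the amide group, and C3 is a methylene end.

Two bonds form, N5-C1 and N7-C3, and the drawn product has a ring of five atoms. N5-N6 drops to a single bond, and C1-C3 drops to a single bond. The step drawn here, read from left to right, is a 1,3-dipolar cycloaddition of an azide to an alkene.

The saddle point and the minima on both sides are optimised at B3LYP-D3(BJ)/def2-SVP, and each other level enters as a single point on those structures. At the saddle point, the reacting atoms form a ring of five atoms. The arrangement is s-cis: the oxygen of the carbonyl group on C1 lies on the same side of its bond to C1 as the double bond C1-C3. How high is this saddle point at each level? And how far apart do the levels place it?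

Energies are given in electronic energy at B3LYP-D3(BJ)/def2-SVP in the gas phase and a barrier is counted from the separated molecules, unless something else is named. For the level of the geometry, the calculation gives a barrier that comes to 7.0 kcal/mol above the separated molecules, in electronic energy at B3LYP-D3(BJ)/def2-SVP in the gas phase. A single point on the stored structures yields a barrier that comes to 11.2 kcal/mol above the separated molecules, in electronic energy at M06-2X/6-31G(d)//B3LYP-D3(BJ)/def2-SVP in the gas phase. The remaining single point brings a barrier that comes to 15.5 kcal/mol above the separated molecules, in electronic energy at ωB97M-V/def2-TZVP//B3LYP-D3(BJ)/def2-SVP in the gas phase.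

Now we turn to the two ends of the step, with the separate azide and alkene on one side and the ring on the other. Here we write down a reaction energy that comes to -32.4 kcal/mol between the separate, relaxed molecules of the two sides, in electronic energy at B3LYP-D3(BJ)/def2-SVP in the gas phase. Beside it, the computed entry is a reaction energy that comes to -38.4 kcal/mol between the separate, relaxed molecules of the two sides, in electronic energy at M06-2X/6-31G(d)//B3LYP-D3(BJ)/def2-SVP in the gas phase. Our third entry is a reaction energy that comes to -32.3 kcal/mol between the separate, relaxed molecules of the two sides, in electronic energy at ωB97M-V/def2-TZVP//B3LYP-D3(BJ)/def2-SVP in the gas phase.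

Back at the saddle point, we set each single point against the level of the geometry. With B3LYP-D3(BJ)/def2-SVP as the reference, M06-2X/6-31G(d)//B3LYP-D3(BJ)/def2-SVP gives a barrier, counted from the separated molecules, that is 4.2 kcal/mol higher, in electronic energy in the gas phase. Then, for the other single point, with B3LYP-D3(BJ)/def2-SVP as the reference, ωB97M-V/def2-TZVP//B3LYP-D3(BJ)/def2-SVP gives a barrier, counted from the separated molecules, that is 8.5 kcal/mol higher, in electronic energy in the gas phase.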